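`C=[C:7](N)[N:5](N)[C:9](=O)[O:1]C`

The case begins at C7, which is joined by a double bond to a methylene end. C7 also bears an amino group and is bonded to N5. N5 carries a second amino group and links C7 to C9, a carbonyl carbon. C9 is bonded in turn to O1, and O1 bears the methyl group, so that C9 and O1 belong to the ester part of the molecule. Each of the four reacting atoms therefore has a neighbour of its own that stays in place while the skeleton is rearranged.

Written with labels on the reacting atoms, the reaction is `C=[C:7](N)[N:5](N)[C:9](=O)[O:1]C>>C=[C:7](N)[O:1]C.N[N:5]=[C:9]=O`. The two products are `C=[C:7](N)[O:1]C` and `N[N:5]=[C:9]=O`. Comparing the two sides of the arrow, two bonds break and one forms: C7-O1 is the new bond, while N5-C7 breaks and C9-O1 breaks. N5-C9 rises to a double bond. C7 keeps its amino group and its methylene end, N5 keeps its amino group, and C9 keeps its carbonyl oxygen. The reacting atoms C7, N5, C9 and O1 form a ring of four atoms at the transition state.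

The forecaster reasoned that the amino group on C7 would push electron density onto that carbon and leave it a reluctant partner for O1. It thought that O1 would be a poor nucleophile on its carbonyl carbon. The forecaster argued that the second nitrogen on N5 would support that atom on the way to the cumulated nitrogen-carbon-oxygen unit. It reasoned that the carbonyl on C9 would draw electron density away as C9-O1 lengthened. The forecaster expected the motion to begin with the loosening of C9-O1, and it expected C7 then to capture O1 as that atom came free. N5-C7 should give way at the very end of this sequence. The forecaster concluded that the transition state should stand past the midpoint of the path because C9-O1 would be loosened there while N5-C7 would trail. One would expect the course to run in two stages. The forecaster judged the height of the barrier from the small ring and from an oxygen moving onto a carbon expected to resist it.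

The path itself can now be followed from the reactant end. For all that comes from here on, barriers are counted from the minimum at the reactant end of the path; unless something else is named they are given in electronic energy, in the gas phase, at B3LYP-D3(BJ)/def2-SVP. By bond order is meant the Wiberg bond order in the IAO basis, by charge the IAO charge.

Three bonds are worth watching along the way: the one that forms and the two that break. 25% into the stretch of the path in which the bonds change, the electronic energy at B3LYP-D3(BJ)/def2-SVP in the gas phase stands at 63.9 kcal/mol above the minimum at the reactant end of the path; C7-O1 is 2.07 Å long (bond order 0.12), N5-C7 is 1.88 Å long (0.61), C9-O1 is 1.38 Å long (0.93).

Where does the transition state lie? The transition state comes at 43% of the stretch of the path in which the bonds change. What does the molecule look like at that place? The same three bonds are again the ones to read. 43% into the stretch of the path in which the bonds change, the electronic energy at B3LYP-D3(BJ)/def2-SVP in the gas phase stands at 75.6 kcal/mol above the minimum at the reactant end of the path; C7-O1 is 1.80 Å long (bond order 0.43), N5-C7 is 2.10 Å long (0.26), C9-O1 is 1.47 Å long (0.76).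

The position of the saddle point is the matter to settle here. The blind forecast that the transition state would be late does not hold: judged by how far the bond changes have come, the transition state is central.

How high is this saddle point? The ascent to it amounts to a barrier in electronic energy above the minimum at the reactant end of the path at B3LYP-D3(BJ)/def2-SVP in the gas phase that comes to 75.6 kcal/mol. Beside it stands a barrier in electronic energy above the minimum at the reactant end of the path at ωB97M-V/def2-TZVP//B3LYP-D3(BJ)/def2-SVP in the gas phase that comes to 77.0 kcal/mol. The blind forecast of 42.0 kcal/mol for the barrier in electronic energy above the minimum at the reactant end of the path at B3LYP-D3(BJ)/def2-SVP in the gas phase was 33.6 kcal/mol too low.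

Do the bonds change together or one after the other? Each of the three can be placed on the path by its own midpoint. N5-C7 reaches half of its change at 30% of the stretch of the path in which the bonds change; C7-O1 reaches half of its change at 49% of that stretch; C9-O1 reaches half of its change at 61% of that stretch. The breaking bond at C7 can then be set against each of the other two. Along the path C7-O1 lags behind N5-C7, and along the path N5-C7 changes before C9-O1. The forecast that the motion would begin with C9-O1 and end with N5-C7 therefore does not hold. For the pair that remains, the blind forecast that C9-O1 would change before C7-O1 along the path has the numbers leaning against it: they put C7-O1 ahead, though not by enough on every measure for a firm call. Now the course as a whole. The forecast that the path would run in two stages does not hold: along the path the bonds change in one stage.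

Beyond the saddle point, the three bonds can be read once more at the last point of the stretch. 99% into the stretch of the path in which the bonds change, the electronic energy at B3LYP-D3(BJ)/def2-SVP in the gas phase stands at 44.5 kcal/mol above the minimum at the reactant end of the path; C7-O1 is 1.38 Å long (bond order 0.99), N5-C7 is 2.75 Å long (0.01), C9-O1 is 2.26 Å long (0.08). The point at 99% of that stretch is not the path's end: its energy stands 19.9 kcal/mol above the minimum at the product end of the path. The calculation gives a reaction energy in electronic energy between the minima at the two ends of the path at B3LYP-D3(BJ)/def2-SVP in the gas phase that comes to 24.6 kcal/mol.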